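Two bonds have to change in `FC(F)/[C:8](=[O+:6]/[O-:9])[CH:4](F)F>>FC(F)[C:8]([O:6][OH:9])=[C:4](F)F`: H4-O9 forms and H4-C4 breaks. Like anyone who draws arrows for a living, I start with the atoms. In the reactant, C8 is bonded to three atoms: the oxygen O6, the carbon C4 and the carbon of a second difluoromethyl group. O6 is double-bonded to C8 and carries the formal positive charge. O9 is joined to O6 and carries the formal negative charge. C4 holds two fluorines and the hydrogen H4. So H4 stands on a carbon bonded to C8, and the oxygen that has to take it up is the end of the chain running from C8 through O6 to O9. Counting C4, C8, O6 and O9 along that chain gives four heavy atoms.

The step drawn here, read from left to right, is a 1,4-shift of a hydrogen from the syn alkyl group of a carbonyl oxide to its end oxygen.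

The product drawing shows what else has to happen. C4-C8 rises to a double bond, and C8-O6 drops to a single bond. Both formal charges are gone, O9 now carries the former H4, and O6 is singly bonded to C8 and to O9. C4 keeps its two fluorines, and the second difluoromethyl group comes through unchanged.

Anyone planning around this step has some plain questions. How high is the barrier to carrying H4 from C4 over to O9? Where does the product lie against the reactant? And how far do those numbers differ from one level of theory to another?

The saddle point and the minima on both sides were optimised at B3LYP-D3(BJ)/def2-SVP; each of the other levels here is a single point on those geometries. The level is B3LYP-D3(BJ)/def2-SVP in the gas phase, the energies are given in electronic energy and a barrier is counted from the reactant at its lowest located minimum, unless something else is named. The calculation finds a barrier of 24.8 kcal/mol at B3LYP-D3(BJ)/def2-SVP in the gas phase, in electronic energy, above the reactant at its lowest located minimum. The first single point comes out with a barrier of 26.3 kcal/mol at M06-2X/6-311+G(d,p)//B3LYP-D3(BJ)/def2-SVP in the gas phase, in electronic energy, above the reactant at its lowest located minimum. The second returns a barrier of 23.8 kcal/mol at PBE0-D3(BJ)/def2-TZVP//B3LYP-D3(BJ)/def2-SVP in the gas phase, in electronic energy, above the reactant at its lowest located minimum. The third yields a barrier of 25.3 kcal/mol at ωB97X-D/def2-SVP//B3LYP-D3(BJ)/def2-SVP in the gas phase, in electronic energy, above the reactant at its lowest located minimum.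

Now the other end of the path, with the former H4 on O9 and the new double bond in place. On the geometry's own level, the step ends at a reaction energy of -24.3 kcal/mol at B3LYP-D3(BJ)/def2-SVP in the gas phase, in electronic energy, between the reactant and the product, each at its lowest located minimum. The first single point comes out with a reaction energy of -29.7 kcal/mol at M06-2X/6-311+G(d,p)//B3LYP-D3(BJ)/def2-SVP in the gas phase, in electronic energy, between the reactant and the product, each at its lowest located minimum. The second returns a reaction energy of -24.9 kcal/mol at PBE0-D3(BJ)/def2-TZVP//B3LYP-D3(BJ)/def2-SVP in the gas phase, in electronic energy, between the reactant and the product, each at its lowest located minimum. The third yields a reaction energy of -25.7 kcal/mol at ωB97X-D/def2-SVP//B3LYP-D3(BJ)/def2-SVP in the gas phase, in electronic energy, between the reactant and the product, each at its lowest located minimum.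

What remains is the shift of the barrier against the geometry's own level, taken in the same order of levels. From B3LYP-D3(BJ)/def2-SVP to M06-2X/6-311+G(d,p)//B3LYP-D3(BJ)/def2-SVP the barrier, counted from the reactant at its lowest located minimum, rises by 1.5 kcal/mol; both barriers are in electronic energy in the gas phase. From B3LYP-D3(BJ)/def2-SVP to ωB97X-D/def2-SVP//B3LYP-D3(BJ)/def2-SVP the barrier, counted from the reactant at its lowest located minimum, moves by 0.5 kcal/mol: the two values count as about the same; both barriers are in electronic energy in the gas phase.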